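In `FC(F)(F)[C:1](=[CH2:3])[CH-:9][N+:7]#[C:5]C1CC1>>FC(F)(F)[C:1]1=[CH:9][N:7]=[C:5](C2CC2)[CH2:3]1`, the trifluoromethyl group sits on C1, which is double-bonded to the methylene end C3, and the cyclopropyl group sits on C5, the carbon drawn triple-bonded to N7. C9 carries one hydrogen and the formal minus charge, lies between C1 and N7, and N7 bears the formal plus charge. C5-C3 is the one bond that forms. C1-C3 drops to a single bond, and C9-C1 rises to a double bond. C5-N7, drawn triple on the left, is drawn double on the right. The product as drawn holds a five-membered ring with one nitrogen in it.

The step drawn here, read from left to right, is a 1,5-electrocyclisation of a C-vinyl nitrile ylide.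

How high is the barrier to this closure? And how far does that figure depend on the kind of energy quoted, and on the level used for the energies at fixed structures?

The setting, unless another is named: electronic energy, ωB97M-V/def2-TZVP//B3LYP-D3(BJ)/def2-SVP, the gas phase, with a barrier measured from the reactant at its lowest located minimum. For this closure the calculation finds a barrier of 8.8 kcal/mol in electronic energy above the reactant at its lowest located minimum at ωB97M-V/def2-TZVP//B3LYP-D3(BJ)/def2-SVP in the gas phase. With the zero-point term included, the step has a barrier of 8.4 kcal/mol in electronic energy with zero-point energy above the reactant at its lowest located minimum at ωB97M-V/def2-TZVP//B3LYP-D3(BJ)/def2-SVP in the gas phase. Next in the series comes enthalpy, with a barrier of 7.9 kcal/mol in enthalpy above the reactant at its lowest located minimum at ωB97M-V/def2-TZVP//B3LYP-D3(BJ)/def2-SVP in the gas phase. Passing to free energy, the step shows a barrier of 8.9 kcal/mol in free energy (harmonic, 1 atm) above the reactant at its lowest located minimum at ωB97M-V/def2-TZVP//B3LYP-D3(BJ)/def2-SVP in the gas phase. The treatment of the low modes after Grimme brings a barrier of 8.8 kcal/mol in free energy (low modes after Grimme, 1 atm) above the reactant at its lowest located minimum at ωB97M-V/def2-TZVP//B3LYP-D3(BJ)/def2-SVP in the gas phase.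

A standard state is the reference concentration or pressure at which each species is taken to be present when its free energy is quoted, and for a dissolved species it is a reference concentration. On the molar standard state, the harmonic treatment brings a barrier of 8.9 kcal/mol in free energy (harmonic, 1 M) above the reactant at its lowest located minimum at ωB97M-V/def2-TZVP//B3LYP-D3(BJ)/def2-SVP in the gas phase. With the low modes after Grimme, the same standard state brings a barrier of 8.8 kcal/mol in free energy (low modes after Grimme, 1 M) above the reactant at its lowest located minimum at ωB97M-V/def2-TZVP//B3LYP-D3(BJ)/def2-SVP in the gas phase. The same series can be followed at the level of the geometries. There, going from electronic energy to electronic energy with zero-point energy at B3LYP-D3(BJ)/def2-SVP in the gas phase moves the barrier, counted from the reactant at its lowest located minimum, by 0.4 kcal/mol: the two values count as about the same. For enthalpy, going from electronic energy to enthalpy at B3LYP-D3(BJ)/def2-SVP in the gas phase moves the barrier, counted from the reactant at its lowest located minimum, by 0.9 kcal/mol: the two values count as about the same.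

Now the electronic energy alone, at fixed structures. Keeping the structures of the saddle point and of the minima on both sides as B3LYP-D3(BJ)/def2-SVP gave them, the barrier in electronic energy above the reactant at its lowest located minimum in the gas phase is 13.0 kcal/mol at B3LYP-D3(BJ)/def2-SVP, 12.7 kcal/mol at B3LYP/6-31G(d), 11.8 kcal/mol at B3LYP-D3(BJ)/6-31G(d), 9.9 kcal/mol at PBE0-D3(BJ)/def2-TZVP and 8.8 kcal/mol at ωB97M-V/def2-TZVP. Taken against the geometries' own level, going from B3LYP-D3(BJ)/def2-SVP to B3LYP/6-31G(d)//B3LYP-D3(BJ)/def2-SVP, in electronic energy in the gas phase, moves the barrier, counted from the reactant at its lowest located minimum, by 0.3 kcal/mol: the two values count as about the same. In the same comparison, going from B3LYP-D3(BJ)/def2-SVP to B3LYP-D3(BJ)/6-31G(d)//B3LYP-D3(BJ)/def2-SVP, in electronic energy in the gas phase, lowers the barrier, counted from the reactant at its lowest located minimum, by 1.2 kcal/mol. Likewise, going from B3LYP-D3(BJ)/def2-SVP to PBE0-D3(BJ)/def2-TZVP//B3LYP-D3(BJ)/def2-SVP, in electronic energy in the gas phase, lowers the barrier, counted from the reactant at its lowest located minimum, by 3.1 kcal/mol.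

The path ends at the ring `FC(F)(F)C1=CN=C(C2CC2)C1`. The step shows a reaction energy of -42.9 kcal/mol in electronic energy between the minima at the two ends of the path at B3LYP-D3(BJ)/def2-SVP in the gas phase. The step carries a reaction energy of -51.5 kcal/mol in electronic energy between the minima at the two ends of the path at ωB97M-V/def2-TZVP//B3LYP-D3(BJ)/def2-SVP in the gas phase.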